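Notes to self on the nitroso transfer `C=[CH:5][N:7]=O.N[NH2:1]>>C=[CH2:5].N[NH:1][N:7]=O`. What the forecaster could see: the two reactants `C=[CH:5][N:7]=O` and `N[NH2:1]`, the two products `C=[CH2:5]` and `N[NH:1][N:7]=O`, the four bonds that change, the level and the medium. What it could not see: any number of the calculation.

Reading the structures myself. C5 is a vinyl carbon that carries the nitroso nitrogen N7. N1 is a hydrazine nitrogen that carries H1. Between reactants and products, H1-C5 forms and N1-N7 forms, while N1-H1 breaks and C5-N7 breaks. The reacting atoms C5, H1, N1 and N7 make a ring of four atoms at the transition state.

Now the forecaster's reasoning. The forecaster pictured a four-centre exchange in which the hydrogen would have to be handed over nearly side-on. It reasoned that the lone pair on N1 and the departing H1 would compete for the same region of space. The forecaster thought the nitroso nitrogen could take up an attack by N1, and that the neighbouring amino group should help N1 in that role. The forecaster held that the bond from the vinyl carbon to the nitroso nitrogen would still be costly to give up. The forecaster concluded that the barrier should be of the kind it associated with four-centre hydrogen shifts between a carbon and a heteroatom. For the geometry it expected C5-N7 to be clearly stretched and H1-C5 to be stretched beyond a normal bond from carbon to hydrogen. The forecaster judged bond breaking and bond making to be in balance, so it expected a central transition state.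

Next, what the calculation gives, geometry before energy. The saddle point shows lengths of 1.40 Å for H1-C5 and 1.99 Å for N1-N7 and 1.26 Å for N1-H1 and 2.12 Å for C5-N7 at the transition state. A word on terms: by bond order is meant the Wiberg bond order in the IAO basis, by charge the IAO charge, at B3LYP-D3(BJ)/def2-SVP on the data set's geometries. On the two forming bonds, the bond order of H1-C5 at the transition state, 0.39, is smaller than that of N1-N7, 0.53. On the two breaking bonds, the bond order of N1-H1 at the transition state, 0.46, is larger than that of C5-N7, 0.39. On how far each forming bond has come: H1-C5 has made 41% of its change in bond order at the transition state, and N1-N7 has made 39% of its change in bond order. For the breaking bonds, N1-H1 has made 50% of its change in bond order, and C5-N7 has made 67% of its change in bond order. Over the whole ring, the four forming and breaking bonds have made 50% of their change in bond order on average. The charges at the two ends of the breaking carbon-nitrogen bond come out as C5 with a charge of -0.30 e and N7 with a charge of 0.12 e.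

For the energies I need the convention: the level is B3LYP-D3/TZVP in the gas phase and the energies are given in electronic energy, unless something else is named; a barrier is counted from the separate reactants, each as the data set optimised it on its own. The energies are the RGD1 data set's own, at B3LYP-D3/TZVP; the set assigned the saddle point to this reaction with a trained classifier and reports no path followed from it at a DFT level; bond orders and charges are ours, at B3LYP-D3(BJ)/def2-SVP on the data set's geometries. The calculation gives a barrier of 53.3 kcal/mol in electronic energy at B3LYP-D3/TZVP in the gas phase (above the separate reactants, each as the data set optimised it on its own). Between the two sides it gives a reaction energy of -10.2 kcal/mol in electronic energy at B3LYP-D3/TZVP in the gas phase (between the molecules of the two sides, each as the data set optimised it on its own). For the way back it gives a reverse barrier of 63.5 kcal/mol in electronic energy at B3LYP-D3/TZVP in the gas phase (above the separate products, each as the data set optimised it on its own).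

Verdicts, item by item. On the height of the barrier: the blind forecast of 48.0 kcal/mol for the barrier in electronic energy at B3LYP-D3/TZVP in the gas phase (above the separate reactants, each as the data set optimised it on its own) came out 5.3 kcal/mol too low. On where the saddle point lies: the blind forecast that the transition state would be central holds: the saddle point is central. On the new bond to hydrogen: the blind forecast of 1.45 Å for H1-C5 at the transition state came out 0.05 Å too long, which counts as a hit. On the breaking bond to the nitroso nitrogen: the forecast of 1.95 Å for C5-N7 came out 0.17 Å too short. A second calculation, at the more reliable ωB97M-V/def2-TZVP//B3LYP-D3(BJ)/def2-SVP and with each molecule at its lowest located minimum, gives this step a forward barrier of 65.4 kcal/mol.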